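`C1CCC([C@@H:3]([CH:7]=[CH2:9])[S:5][C:4]#[N:2])C1>>C1CCC(/[CH:3]=[CH:7]/[CH2:9][N:2]=[C:4]=[S:5])C1`

`N#Cc1ccc([C@@H:3]([CH:7]=[CH2:9])[S:5][C:4]#[N:2])cc1>>N#Cc1ccc(/[CH:3]=[CH:7]/[CH2:9][N:2]=[C:4]=[S:5])cc1`

The two reactions shown share their class: either one, taken from left to right as drawn, is a [3,3]-sigmatropic rearrangement of an allylic cyanate or thiocyanate to an isocyanate or isothiocyanate.

The two reactions differ in a single group, the one on C3: a cyclopentyl ring in the cyclopentyl member, a 4-cyanophenyl ring in the 4-cyanophenyl member. The left-hand side of each is an allylic thiocyanate: C3 carries that group, the vinyl unit of C7 and C9, and the sulfur S5; S5 is bonded to C4, and C4 is triple-bonded to N2. The right-hand side of each is an allylic isothiocyanate: C9 is a methylene carbon bonded to N2, and N2, C4 and S5 form a chain of two double bonds. In both members N2-C9 forms and S5-C3 is lost. C3-C7 rises to a double bond, and C7-C9 drops to a single bond. C4-S5 rises to a double bond, and N2-C4 drops to a double bond. On the left-hand side the changed group sits on C3, an atom whose bonds change, joined to it through a ring carbon. On the right-hand side it sits on the same atom, now an alkene carbon, trans to C9 across the C3-C7 double bond. The cyano group of the 4-cyanophenyl member stands para on the ring, further off from the atoms whose bonds change.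

Neither the level nor the medium changes: each number is a reaction energy at B3LYP-D3(BJ)/def2-SVP in the gas phase; both reaction energies are defined alike: the difference between the reactant and the product, each at its lowest located minimum, with the left-hand side subtracted; the same structures, optimised at B3LYP-D3(BJ)/def2-SVP, are used for both kinds of energy, and the harmonic frequencies come from that level; reaction energies are ranked with their signs, the more negative being the lower, and not ranked at 1.0 kcal/mol or less apart; the conditions behind a free energy are an ideal gas at 1 atm for each molecule, and 298.15 K. In electronic energy, -12.3 kcal/mol is computed as the reaction energy of the cyclopentyl member, -17.9 kcal/mol as that of the 4-cyanophenyl member: the 4-cyanophenyl member is lower in reaction energy by 5.6 kcal/mol. The cyclopentyl member has a reaction energy of -12.8 kcal/mol in free energy, the 4-cyanophenyl member one of -17.7 kcal/mol; the 4-cyanophenyl member's reaction energy is the lower of the two, by 4.9 kcal/mol. The difference, the 4-cyanophenyl member's reaction energy less the cyclopentyl member's, is itself a reaction energy: that of a formal exchange, the 4-cyanophenyl member's reaction run forwards and the cyclopentyl member's run backwards. The shifts from electronic energy to free energy are -0.5 kcal/mol (the cyclopentyl member) and +0.2 kcal/mol (the 4-cyanophenyl member); the difference reads -5.6 kcal/mol in electronic energy and -4.9 kcal/mol in free energy and so changes by 0.7 kcal/mol. For 205 pairs from 147 reactions of the class, a reaction energy shifts by 0.6 kcal/mol in the median, a difference by 0.7 kcal/mol (sizes only); eight in ten differences change by 1.3 kcal/mol at most; a lower member is named in electronic energy in 151 pairs; in free energy that member stays lower in 121, gives way in none, and the call is too close in 30; that count includes this pair. On a further pair from this class, no correction is applied: the difference in electronic energy is taken over in free energy, and eight times out of ten that misses by 1.3 kcal/mol or less; the ranking is kept in 121 of 151 ranked pairs; here the difference is no steadier than a single reaction energy, whose median shift is 0.6 kcal/mol against 0.7 kcal/mol; the accuracy of the harmonic treatment is not what these counts test. The rule, applied to this pair, misses by 0.7 kcal/mol, within the 1.3 kcal/mol allowed; the 4-cyanophenyl member stays the lower member, in electronic energy and in free energy.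

How often such an estimate holds was counted on some computed cases of the class; for further cases it may hold less often.

With the geometries unchanged, a better level, ωB97M-V/def2-TZVP, gives electronic reaction energies of -4.4 kcal/mol for the cyclopentyl member and -8.8 kcal/mol for the 4-cyanophenyl member.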